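I start with what is drawn. The reactant is `CN(C)C(=O)[C@H:7]1[CH:9]=[CH:2][CH:8]=[CH:3]1`. A five-membered ring holds two double bonds and one saturated carbon, C7. C7 carries H7 and the dimethylamide group. Its ring neighbours are C9 and C3. The product is `CN(C)C(=O)[C:7]1=[CH:9][CH:2]=[CH:8][CH2:3]1`. There the former H7 sits on C3, and the amide carbon hangs on a double-bond carbon.

I list the changes. H7-C7 breaks. H7-C3 forms. C7-C9 rises to a double bond and C9-C2 drops to a single bond. C2-C8 rises to a double bond and C8-C3 drops to a single bond. So the hydrogen moves and the diene walks round the ring. At the saddle point I follow, the amide carbonyl group is s-trans to the double bond that forms beside it.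

What would one say from the structures alone? The forecaster reasoned that the ring already keeps the leaving and the receiving carbon close. It expected the bridged arrangement to need only slight distortion. The forecaster thought that the carbonyl on C7 could stabilise charge spreading over the ring carbons at the saddle point. It therefore expected a climb somewhat below that of the unsubstituted parent ring. For the energy balance, the forecaster argued that the amide would gain conjugation with the diene in the product. The product should then be the more stable isomer.

Now I need an energy, and a convention for it: what follows is electronic energy at ωB97M-V/def2-TZVP on geometries from B3LYP-D3(BJ)/def2-SVP in the gas phase wherever nothing else is named, with each barrier counted from the reactant at its lowest located minimum. The hydrogen shift then has a barrier of 23.9 kcal/mol in electronic energy above the reactant at its lowest located minimum at ωB97M-V/def2-TZVP//B3LYP-D3(BJ)/def2-SVP in the gas phase. On the height of the climb, the blind forecast of 24.0 kcal/mol for the barrier in electronic energy above the reactant at its lowest located minimum at ωB97M-V/def2-TZVP//B3LYP-D3(BJ)/def2-SVP in the gas phase lies 0.1 kcal/mol over the calculated value and counts as a hit. The two sides of the step are separated by a -3.1 kcal/mol reaction energy in electronic energy between the separate, relaxed molecules of the two sides at ωB97M-V/def2-TZVP//B3LYP-D3(BJ)/def2-SVP in the gas phase. The blind forecast of -4.0 kcal/mol for the reaction energy in electronic energy between the separate, relaxed molecules of the two sides at ωB97M-V/def2-TZVP//B3LYP-D3(BJ)/def2-SVP in the gas phase lies 0.9 kcal/mol under the calculated value and counts as a hit.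

That is one number for one saddle point. I keep the geometries and change the level. Side by side, on the geometries optimised at B3LYP-D3(BJ)/def2-SVP, the saddle point's and those of the minima on both sides, the barrier in electronic energy above the reactant at its lowest located minimum in the gas phase comes to 23.3 kcal/mol at B3LYP-D3(BJ)/def2-SVP, 24.1 kcal/mol at B3LYP/6-31G(d), 25.6 kcal/mol at B3LYP-D3(BJ)/6-31G(d), 21.6 kcal/mol at PBE0-D3(BJ)/def2-TZVP and 23.9 kcal/mol at ωB97M-V/def2-TZVP. I take the shifts one at a time. To begin, in electronic energy in the gas phase, the change from B3LYP-D3(BJ)/def2-SVP to B3LYP/6-31G(d)//B3LYP-D3(BJ)/def2-SVP moves the barrier, counted from the reactant at its lowest located minimum, by 0.8 kcal/mol, which counts as about the same. Next, in electronic energy in the gas phase, the change from B3LYP-D3(BJ)/def2-SVP to B3LYP-D3(BJ)/6-31G(d)//B3LYP-D3(BJ)/def2-SVP raises the barrier, counted from the reactant at its lowest located minimum, by 2.3 kcal/mol. Then, in electronic energy in the gas phase, the change from B3LYP-D3(BJ)/def2-SVP to PBE0-D3(BJ)/def2-TZVP//B3LYP-D3(BJ)/def2-SVP lowers the barrier, counted from the reactant at its lowest located minimum, by 1.7 kcal/mol.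

The medium comes at the end. For toluene, going from the gas phase to a conductor-like polarizable continuum model of toluene at B3LYP-D3(BJ)/def2-SVP, in electronic energy, moves the barrier, counted from the reactant at its lowest located minimum, by 0.1 kcal/mol, which counts as about the same. With the other model of the same solvent, going from the gas phase to the SMD (solvation model based on density) continuum model of toluene at B3LYP-D3(BJ)/def2-SVP, in electronic energy, moves the barrier, counted from the reactant at its lowest located minimum, by 0.5 kcal/mol, which counts as about the same. For acetonitrile, going from the gas phase to a conductor-like polarizable continuum model of acetonitrile at B3LYP-D3(BJ)/def2-SVP, in electronic energy, moves the barrier, counted from the reactant at its lowest located minimum, by 0.2 kcal/mol, which counts as about the same. And finally, going from the gas phase to the SMD (solvation model based on density) continuum model of acetonitrile at B3LYP-D3(BJ)/def2-SVP, in electronic energy, moves the barrier, counted from the reactant at its lowest located minimum, by 0.7 kcal/mol, which counts as about the same.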